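A: `C[N:6]([CH:7]=O)[C:3](=O)[NH2:5]` is the starting structure of the first reaction, and `C/[N:2]=[C:8](\O)C[O:9][CH:10]=O` is the starting structure of the second reaction.
B: Take them in turn. What kind of molecule opens the first reaction?
A: A urea with two substituents on one of its nitrogens. N6 carries a methyl group, the formyl carbon C7 and the urea carbonyl carbon C3. C3 carries its oxygen and the free amino nitrogen N5. C7 has its own oxygen and one hydrogen.
B: And what is there at the end?
A: Two molecules, `C[N:6]=[C:3]=O` and `O=[CH:7][NH2:5]`: methyl isocyanate and formamide. The formyl group has left N6 and sits on N5, and N5 has left C3.
B: Bond by bond, please.
A: N5-C7 forms. N6-C7 breaks, and C3-N5 breaks. N6-C3 rises to a double bond, which puts two double bonds on C3 in the isocyanate. The methyl group stays on N6 throughout, and both carbonyl oxygens stay where they were.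
B: Which atoms take part at the saddle point?
A: N5, C7, N6 and C3. At the transition state the reacting atoms form a ring of four atoms.
B: Now the molecule of the second reaction.
A: It has a double bond between N2 and C8. N2 carries a methyl group. C8 carries a hydroxy group and a methylene group. The methylene carbon is bonded to O9, and O9 is the ester oxygen of a formate whose carbonyl carbon is C10.
B: What does it turn into?
A: One molecule, `C[N:2]([CH:10]=O)[C@@:8]1(O)C[O:9]1`. C10-N2 forms and C10-O9 breaks: the formyl group goes from the ester oxygen to the nitrogen. C8-O9 forms. C8-N2 drops to a single bond.
B: What does the new carbon-oxygen bond close?
A: A three-membered ring of one oxygen and two carbons, an epoxide. One ring carbon is the old methylene group. The other keeps the hydroxy group and holds the nitrogen, which is now a formamide nitrogen with its methyl group. That carbon is drawn as a stereocentre in the product.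
B: And the atoms at this saddle point?
A: N2, C8, O9 and C10. Here too the reacting atoms form a ring of four atoms at the transition state.
B: Where are the two alike, read off the drawings?
A: In both, a formyl group moves within one molecule and ends on a nitrogen. In both, the reacting atoms close a four-atom ring at the saddle point. Both molecules have a methyl group on nitrogen that only looks on.
B: And where do they part?
A: The formyl group starts on nitrogen in one case and on oxygen in the other. One reaction makes a carbon-nitrogen double bond, the other gives one up. One forms a single bond and breaks two, the other forms two and breaks one. One ends with a small ring, the other with two separate fragments. There are other differences besides.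
B: What about the count of molecules and the part played by hydrogen?
A: On those two points, the first reaction turns one molecule into two, the second reaction one into one; in neither is a hydrogen among the atoms whose bonds form or break.
B: How high is each barrier, and in which kind of energy?
A: All barriers here stand at ωB97M-V/def2-TZVP on geometries from B3LYP-D3(BJ)/def2-SVP in the gas phase; each barrier is counted from the minimum at the reactant end of the path. Temperature 298.15 K; zero-point and thermal terms from the frequencies at B3LYP-D3(BJ)/def2-SVP.
A: From electronic energy to free energy, the first reaction's barrier in kcal/mol reads 55.5, 53.9 (zero-point energy added), 53.8 (enthalpy), 53.2 (free energy, harmonic, 1 atm), 53.6 (free energy, low modes after Grimme, 1 M).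
A: The second reaction's barrier in kcal/mol: electronic energy 53.2; with zero-point energy 52.3; enthalpy 51.6; free energy (harmonic, 1 atm) 53.9; free energy (low modes after Grimme, 1 M) 53.2.
B: What does zero-point energy do to each?
A: By the computed frequencies, zero-point energy shifts the first reaction's barrier by -1.6 kcal/mol and the second reaction's by -0.9 kcal/mol; 0.7 kcal/mol lies between the two steps, and the lower one is the first reaction's.
B: And the step from enthalpy to free energy?
A: From enthalpy to free energy (harmonic, 1 atm) the second reaction's barrier shifts by +2.3 kcal/mol and the first reaction's by -0.6 kcal/mol; 2.9 kcal/mol lies between the two steps, and the higher one is the second reaction's.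
B: How do the two zero-point steps stand among other computed reactions of their kinds?
A: Among the 1,588 computed reactions in which one molecule ends as more the zero-point step has a median of -4.2 kcal/mol and its first and last tenth at -6.1 kcal/mol and -2.3 kcal/mol: the first reaction's, -1.6 kcal/mol, lies above the last. Among the 5,363 computed reactions in which one molecule stays one the zero-point step has a median of -2.2 kcal/mol and its first and last tenth at -3.9 kcal/mol and -0.9 kcal/mol: the second reaction's, -0.9 kcal/mol, lies between these two tenths.
B: The final entry of each series also moves to another standard state. What does that move do?
A: A move of the standard state from 1 atm to 1 M changes neither free-energy barrier: one species goes in and one saddle point comes out in each reaction.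
B: Where do the two barriers stand against each other at the two ends of the series?
A: In electronic energy the first reaction's barrier is the higher by 2.3 kcal/mol, in free energy (low modes after Grimme, 1 M) by 0.4 kcal/mol: the gap has shrunk by 1.9 kcal/mol.
B: How often does the order of the zero-point steps come out this way in pairs like this one?
A: As in 66 of 100 pairs of this kind, the reaction whose molecule ends as more has the lower zero-point step.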